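`CC(C)[N:1]=[N+:3]=[N-:8].C/[CH:5]=[CH:2]/C=O`

Two bonds have to be made here: N1-C5 forms and N8-C2 forms. Nothing is broken outright. The partners are the azide `CC(C)N=[N+]=[N-]`, written with labels as `CC(C)[N:1]=[N+:3]=[N-:8]`, and the unsaturated aldehyde `C/C=C/C=O`, written with labels as `C/[CH:5]=[CH:2]/C=O`. N1 carries the isopropyl group and N8 is the free end of the azide. C5 carries the methyl group and C2 carries the aldehyde group. In the drawn structures C5-C2 drops to a single bond, and N1-N3 drops to a single bond as well. The product `CC(C)N1N=N[C@@H](C=O)[C@@H]1C` is a ring of five atoms, with the methyl group next to the ring nitrogen that holds the isopropyl group. At the saddle point the reacting atoms likewise form a ring of five atoms, with the aldehyde's carbonyl group turned s-cis to the reacting C5-C2 double bond.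

A chemist who wants to plan with this step asks one thing: how high is the barrier? That question hides others. From where is the climb counted? Which level of theory supplies the energy? What does a solvent model do to it?

A convention comes before any number: energies are given in electronic energy at ωB97M-V/def2-TZVP//B3LYP-D3(BJ)/def2-SVP in the gas phase, unless something else is named, and a barrier is counted from the separated molecules. On that footing the calculation finds a barrier in electronic energy above the separated molecules at ωB97M-V/def2-TZVP//B3LYP-D3(BJ)/def2-SVP in the gas phase that comes to 15.2 kcal/mol.

Now the starting point. From where else can the climb be counted? The same saddle point also has a barrier in electronic energy above the complex of the two partners at ωB97M-V/def2-TZVP//B3LYP-D3(BJ)/def2-SVP in the gas phase that comes to 18.6 kcal/mol. How far apart do the two zeros lie at the level that gave the geometry? There, counted from the complex of the two partners the barrier in electronic energy at B3LYP-D3(BJ)/def2-SVP in the gas phase is 6.5 kcal/mol higher than counted from the separated molecules. The depth of the complex is no sharp number here: in a double-zeta basis close partners borrow each other's basis functions, and that lowers both the complex and the transition state by a few kcal/mol against the separated molecules.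

Next the level of theory, with nothing about the geometries touched. Set side by side, keeping the structures of the saddle point and of the minima on both sides as B3LYP-D3(BJ)/def2-SVP gave them, the barrier in electronic energy above the separated molecules in the gas phase is 8.9 kcal/mol at B3LYP-D3(BJ)/def2-SVP, 8.6 kcal/mol at B3LYP-D3(BJ)/6-31G(d), 11.8 kcal/mol at M06-2X/6-31G(d), 14.7 kcal/mol at ωB97X-D/6-311+G(d,p) and 15.2 kcal/mol at ωB97M-V/def2-TZVP. Each of these can be read as a step away from the geometry's own level. For the change of basis alone, going from B3LYP-D3(BJ)/def2-SVP to B3LYP-D3(BJ)/6-31G(d)//B3LYP-D3(BJ)/def2-SVP, in electronic energy in the gas phase, moves the barrier, counted from the separated molecules, by 0.3 kcal/mol, which counts as about the same. For another functional, going from B3LYP-D3(BJ)/def2-SVP to M06-2X/6-31G(d)//B3LYP-D3(BJ)/def2-SVP, in electronic energy in the gas phase, raises the barrier, counted from the separated molecules, by 3.0 kcal/mol. For a third one, going from B3LYP-D3(BJ)/def2-SVP to ωB97X-D/6-311+G(d,p)//B3LYP-D3(BJ)/def2-SVP, in electronic energy in the gas phase, raises the barrier, counted from the separated molecules, by 5.8 kcal/mol.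

The medium comes at the end, with two solvents and two continuum models for each. For acetonitrile, going from the gas phase to a conductor-like polarizable continuum model of acetonitrile at B3LYP-D3(BJ)/def2-SVP, in electronic energy, raises the barrier, counted from the separated molecules, by 2.4 kcal/mol, while going from the gas phase to the SMD (solvation model based on density) continuum model of acetonitrile at B3LYP-D3(BJ)/def2-SVP, in electronic energy, raises the barrier, counted from the separated molecules, by 1.6 kcal/mol. For toluene, going from the gas phase to a conductor-like polarizable continuum model of toluene at B3LYP-D3(BJ)/def2-SVP, in electronic energy, raises the barrier, counted from the separated molecules, by 1.3 kcal/mol, while going from the gas phase to the SMD (solvation model based on density) continuum model of toluene at B3LYP-D3(BJ)/def2-SVP, in electronic energy, moves the barrier, counted from the separated molecules, by 0.7 kcal/mol, which counts as about the same.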